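The isopropyl member is `CC[C@@H:4](C(C)C)[C:3](=O)[N:6]=[N+:7]=[N-:8]>>CC[C@@H:4](C(C)C)[N:6]=[C:3]=O.[N:7]#[N:8]`, and the methoxymethyl member is `CC[C@H:4](COC)[C:3](=O)[N:6]=[N+:7]=[N-:8]>>CC[C@H:4](COC)[N:6]=[C:3]=O.[N:7]#[N:8]`. Read from left to right, both reactions drawn here are of one class: each is a Curtius rearrangement.

The single change between the two structures is the group on C4: an isopropyl group in the isopropyl member, a methoxymethyl group in the methoxymethyl member. The isopropyl group is joined to C4 through a carbon bearing two methyl groups, and the methoxymethyl group through a methylene carbon bearing the oxygen of a methoxy group. Each reactant is an acyl azide: the carbonyl carbon C3 is bonded to its oxygen, to C4 and to N6, the inner end of the azide chain N6, N7, N8. Besides C3 and the varied group, C4 carries one hydrogen and an ethyl group. The bond changes are the same in both members: C4-N6 forms, C4-C3 breaks and N6-N7 breaks. C3-N6 rises to a double bond, and N7-N8 rises to a triple bond. The varied group stands directly on C4, the atom that loses its bond to C3 and gains one to N6. The products are an isocyanate, in which N6 links C4 to C3 and C3 keeps its oxygen, and a molecule of dinitrogen made of N7 and N8.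

The numbers compared are electronic energies at B3LYP-D3(BJ)/def2-SVP; no lower barrier is named where the two lie within 1.0 kcal/mol; no structure is optimised anew in the solvent model: the geometries are the gas-phase ones; either member's barrier starts from the reactant at its lowest located minimum. In the gas phase the barrier is 33.8 kcal/mol for the isopropyl member and 34.7 kcal/mol for the methoxymethyl member: 0.9 kcal/mol apart, and so too close to call. In a conductor-like polarizable continuum model of toluene, the isopropyl member has a barrier of 33.0 kcal/mol and the methoxymethyl member one of 34.1 kcal/mol; between the two lies a gap of 1.1 kcal/mol, the isopropyl member being the lower. The change from the gas phase to the conductor-like model of toluene moves the isopropyl member's barrier by -0.8 kcal/mol and the methoxymethyl member's by -0.6 kcal/mol; the gap between the two, counted as the methoxymethyl member's barrier less the isopropyl member's, changes from +0.9 kcal/mol to +1.1 kcal/mol, by 0.2 kcal/mol. Over 238 counted pairs, made of 183 reactions of this class, the sizes of the moves have these medians: 0.8 kcal/mol for a barrier, 0.1 kcal/mol for a gap; for eight of ten gaps the move is 0.3 kcal/mol or less; the order that is called in the gas phase, in 100 pairs, stands in the conductor-like model of toluene in 91, is turned round in none and is too close to call in 9; this pair is among those counted. Where a further pair of the class comes in, take the gap in the gas phase as the estimate of the gap in the conductor-like model of toluene, usually to within 0.3 kcal/mol; the barriers themselves move at least twice as far: 0.8 kcal/mol in the median against 0.1 kcal/mol; these numbers are on the change of medium alone, not on how true the continuum model is. Here the gap moves by 0.2 kcal/mol, which is within the allowance of 0.3 kcal/mol; too close to call in the gas phase, the pair's order is called in the conductor-like model of toluene: the isopropyl member has the lower barrier.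

How often such an estimate holds was counted on some computed cases of the class; for further cases it may hold less often.

With the geometries unchanged, a better level, ωB97M-V/def2-TZVP, gives gas-phase barriers of 25.5 kcal/mol for the isopropyl member and 27.5 kcal/mol for the methoxymethyl member. By those values the isopropyl member has the lower barrier.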